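Start with the drawn structures. `O=C(c1cccc([C:4]#[N+:2][S-:8])c1)C(F)(F)F` is a benzene ring carrying two groups with one ring carbon between them: a trifluoroacetyl group and a chain of three atoms. That chain runs from C4, bonded to the ring, through N2 to S8. C4 and N2 are joined by a triple bond, N2 bears a formal plus charge and S8 a formal minus charge. The partner, `[CH:3]#[C:7]Cl`, is an alkyne with two carbons: C7 bears the chlorine, C3 bears a hydrogen, and a triple bond joins them.

Which bonds have to form? The two ends of the chain, C4 and S8, each need an alkyne carbon, and they can be assigned in two ways. In the substituted carbon at carbon path, C4-C7 forms and S8-C3 forms: `O=C(c1cccc([C:4]#[N+:2][S-:8])c1)C(F)(F)F.Cl[C:7]#[CH:3]>>O=C(c1cccc(-[c:4]2[n:2][s:8][cH:3][c:7]2Cl)c1)C(F)(F)F`. The chlorine then stands on the ring carbon joined to C4, in `O=C(c1cccc(-[c:4]2[n:2][s:8][cH:3][c:7]2Cl)c1)C(F)(F)F`. In the substituted carbon at sulfur path, C4-C3 forms and S8-C7 forms: `O=C(c1cccc([C:4]#[N+:2][S-:8])c1)C(F)(F)F.Cl[C:7]#[CH:3]>>O=C(c1cccc(-[c:4]2[n:2][s:8][c:7](Cl)[cH:3]2)c1)C(F)(F)F`. Here the chlorine stands on the ring carbon joined to S8, in `O=C(c1cccc(-c2cc(Cl)sn2)c1)C(F)(F)F`. Both products hold a new five-membered ring.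

Which way should the ring close? The forecaster reasoned that the trifluoroacetyl group would lower the empty orbital of the chain. It reasoned that the pairing of that empty orbital with the filled orbital of the alkyne would be the decisive one. The larger lobe of the empty orbital was thought to sit on C4. The forecaster thought that chlorine would donate into the triple bond and push the filled orbital toward C3. C4 should then seek C3 and S8 should go to C7. The forecaster argued that the forming C4-C7 bond would also bring the chlorine close to the aryl ring. The forecaster expected that the substituted carbon at sulfur path would have the lower barrier.

Energies are given in electronic energy at ωB97M-V/def2-TZVP//B3LYP-D3(BJ)/def2-SVP in the gas phase, unless something else is named, and a barrier is counted from the separated molecules. The blind forecast that the substituted carbon at sulfur path would have the lower barrier does not hold: the barrier in electronic energy above the separated molecules at ωB97M-V/def2-TZVP//B3LYP-D3(BJ)/def2-SVP in the gas phase on the substituted carbon at carbon path, 11.4 kcal/mol, and that on the substituted carbon at sulfur path, 11.9 kcal/mol, are about the same.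

How wide is the gap between the two? The barrier in electronic energy above the separated molecules at ωB97M-V/def2-TZVP//B3LYP-D3(BJ)/def2-SVP in the gas phase of the substituted carbon at sulfur path and that of the substituted carbon at carbon path lie 0.5 kcal/mol apart, which counts as about the same. The substituted carbon at carbon path and the substituted carbon at sulfur path lie too close to name a winner.

What do the two transition states look like? By bond order is meant the Wiberg bond order in the IAO basis, by charge the IAO charge, at B3LYP-D3(BJ)/def2-SVP. Along the reaction path, the transition state is early in both paths. The next question is how the two new bonds of each path stand against each other. S8-C3 and C4-C7 are about equally far along at the transition state of the substituted carbon at carbon path. C4-C3 and S8-C7 are about equally far along at the transition state of the substituted carbon at sulfur path. Across the paths, the two paths are about the same in the mean share of their change in bond order that the two forming bonds have made, the charge on C4, the charge on S8 and the synchronicity, all at the transition state.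

Still open are the two alkyne carbons, C7 and C3. The calculation has C7 with a charge of -0.16 e at the transition state of the substituted carbon at carbon path, next to C3 with a charge of -0.21 e. Beside them stand C7 with a charge of -0.10 e at the transition state of the substituted carbon at sulfur path and C3 with a charge of -0.27 e.

Where do the two paths end? Both end in the closed ring, and the reaction energy in electronic energy between the separate, relaxed molecules of the two sides at ωB97M-V/def2-TZVP//B3LYP-D3(BJ)/def2-SVP in the gas phase on the substituted carbon at carbon path, -93.0 kcal/mol, and that on the substituted carbon at sulfur path, -93.1 kcal/mol, are about the same.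

How does the pair of barriers look at the level used for the geometries? The barrier in electronic energy above the separated molecules at B3LYP-D3(BJ)/def2-SVP in the gas phase on the substituted carbon at carbon path, 7.6 kcal/mol, and that on the substituted carbon at sulfur path, 7.8 kcal/mol, are about the same.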